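`CC(=O)O[C:1]1=[CH:8][C@:7](C)([C:5](C)=O)[CH:3]=[CH:9]1`

A: C7 carries a methyl group and an acetyl group, and C5 is the carbonyl carbon of that acetyl. C3, the ring neighbour of C7, carries only a hydrogen, and the oxygen of an acetate ester sits on C1. The ring has five carbons. The step is `CC(=O)O[C:1]1=[CH:8][C@:7](C)([C:5](C)=O)[CH:3]=[CH:9]1>>CC(=O)O[C:1]1=[CH:9][C@@H:3]([C:5](C)=O)[C:7](C)=[CH:8]1`.

B: Which bonds change?

A: C5-C3 forms and C5-C7 breaks. C7-C8 rises to a double bond and C9-C1 rises to a double bond. C3-C9 drops to a single bond and C1-C8 drops to a single bond. The step drawn here, read from left to right, is a [1,5]-sigmatropic shift of an acyl group around a cyclopentadiene ring.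

B: How high should the barrier be, judging from the structures alone?

A: The forecaster reasoned that an acyl group would migrate comparatively easily. It reasoned that the electrophilic carbonyl carbon could interact with both ring termini on the way across. The ester oxygen on C1 was expected to assist the migrating carbon. The forecaster expected a barrier below that of an alkyl migration.

B: And which side should lie lower?

A: The forecaster expected the product to be the more stable side. It reasoned that the new double bond at C7 would gain from its methyl group. It thought that losing the quaternary centre would bring relief. It also thought that conjugated ring double bonds would help the product, which was a mistake, as the ring double bonds are already conjugated in the reactant.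

B: So what comes out of the calculation?

A: What follows is electronic energy at ωB97M-V/def2-TZVP on geometries from B3LYP-D3(BJ)/def2-SVP in the gas phase wherever nothing else is named, with each barrier counted from the reactant at its lowest located minimum. For this saddle point the calculation gives a barrier in electronic energy above the reactant at its lowest located minimum at ωB97M-V/def2-TZVP//B3LYP-D3(BJ)/def2-SVP in the gas phase that comes to 30.1 kcal/mol. The blind forecast of 27.0 kcal/mol for the barrier in electronic energy above the reactant at its lowest located minimum at ωB97M-V/def2-TZVP//B3LYP-D3(BJ)/def2-SVP in the gas phase was 3.1 kcal/mol too low.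

B: Take me through the other kinds of energy.

A: Zero-point energy gives a barrier in electronic energy with zero-point energy above the reactant at its lowest located minimum at ωB97M-V/def2-TZVP//B3LYP-D3(BJ)/def2-SVP in the gas phase that comes to 28.8 kcal/mol. Enthalpy gives a barrier in enthalpy above the reactant at its lowest located minimum at ωB97M-V/def2-TZVP//B3LYP-D3(BJ)/def2-SVP in the gas phase that comes to 28.7 kcal/mol. The harmonic treatment gives a barrier in free energy (harmonic, 1 atm) above the reactant at its lowest located minimum at ωB97M-V/def2-TZVP//B3LYP-D3(BJ)/def2-SVP in the gas phase that comes to 29.1 kcal/mol. Treating the low modes after Grimme gives a barrier in free energy (low modes after Grimme, 1 atm) above the reactant at its lowest located minimum at ωB97M-V/def2-TZVP//B3LYP-D3(BJ)/def2-SVP in the gas phase that comes to 28.8 kcal/mol.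

B: What does the standard state do to that?

A: A standard state is the reference pressure or concentration at which each species' free energy is counted, and for a dissolved species that reference is a concentration. The molar state gives a barrier in free energy (harmonic, 1 M) above the reactant at its lowest located minimum at ωB97M-V/def2-TZVP//B3LYP-D3(BJ)/def2-SVP in the gas phase that comes to 29.1 kcal/mol. With Grimme's low modes it gives a barrier in free energy (low modes after Grimme, 1 M) above the reactant at its lowest located minimum at ωB97M-V/def2-TZVP//B3LYP-D3(BJ)/def2-SVP in the gas phase that comes to 28.8 kcal/mol.

B: Now keep the geometries and change the functional.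

A: On the geometries optimised at B3LYP-D3(BJ)/def2-SVP, the saddle point's and those of the minima on both sides, the barrier in electronic energy above the reactant at its lowest located minimum in the gas phase comes to 26.9 kcal/mol at B3LYP-D3(BJ)/def2-SVP, 26.2 kcal/mol at PBE0-D3(BJ)/def2-SVP, 29.4 kcal/mol at ωB97X-D/def2-TZVP and 30.1 kcal/mol at ωB97M-V/def2-TZVP. Set against B3LYP-D3(BJ)/def2-SVP, PBE0-D3(BJ)/def2-SVP//B3LYP-D3(BJ)/def2-SVP moves the barrier, counted from the reactant at its lowest located minimum, by 0.7 kcal/mol, which counts as about the same, both in electronic energy in the gas phase. Set against B3LYP-D3(BJ)/def2-SVP, ωB97X-D/def2-TZVP//B3LYP-D3(BJ)/def2-SVP raises the barrier, counted from the reactant at its lowest located minimum, by 2.5 kcal/mol, both in electronic energy in the gas phase.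

B: Where does the step lead?

A: The path ends on a -1.1 kcal/mol reaction energy in electronic energy between the minima at the two ends of the path at ωB97M-V/def2-TZVP//B3LYP-D3(BJ)/def2-SVP in the gas phase. The geometry's own functional shows a -2.2 kcal/mol reaction energy in electronic energy between the minima at the two ends of the path at B3LYP-D3(BJ)/def2-SVP in the gas phase. The two sides show a -2.5 kcal/mol reaction energy in electronic energy between the separate, relaxed molecules of the two sides at ωB97M-V/def2-TZVP//B3LYP-D3(BJ)/def2-SVP in the gas phase. The blind forecast of -8.0 kcal/mol for the reaction energy in electronic energy between the separate, relaxed molecules of the two sides at ωB97M-V/def2-TZVP//B3LYP-D3(BJ)/def2-SVP in the gas phase was 5.5 kcal/mol too low.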